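What the forecaster could see was the drawn structures and the bonds that change; what it could not see was any number of the calculation. The reaction as drawn runs `Fc1ccccc1[C:8]#[N+:4][S-:7].OC[C:5]#[CH:3]>>OC[c:5]1[s:7][n:4][c:8](-c2ccccc2F)[cH:3]1`. As drawn, from left to right, this step is a 1,3-dipolar cycloaddition of a nitrile sulfide to an alkyne. Partner A is `Fc1ccccc1[C:8]#[N+:4][S-:7]`, which bears N4, S7 and C8, and partner B is `[CH:3]#[C:5]CO`, which bears C3 and C5. On the drawing, C8 carries the fluorophenyl ring, C3 is the terminal alkyne carbon and C5 carries the hydroxymethyl group. The bonds C8-C3 and S7-C5 form in this step, and the five-membered ring closes through C3, C5, S7, N4 and C8.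

The forecaster reasoned that a nitrile sulfide is a reactive, short-lived dipole and that the alkyne is a poor target for it. From those two points the forecaster guessed a figure for the free-energy climb from the complex of the two partners. The forecaster reasoned that sulfur is large and diffuse, so S7-C5 should still be long at the saddle point. It expected both forming bonds to stand well beyond their final lengths there, and it guessed a length for each. The forecaster pictured a step that releases a great deal of energy on its way to a stable five-membered ring, so the transition state should sit early on the path.

Now to the calculated saddle point. The structure between the two ends of the path has a single imaginary frequency of 364i cm-1, and the path has a single stage. The new carbon-carbon bond ends up as C8-C3 measuring 1.44 Å at the product end of the path; the saddle point has C8-C3 measuring 2.27 Å at the transition state. The forecast of 2.25 Å for C8-C3 came out 0.02 Å too short, which counts as a hit. On the sulfur side the finished ring has S7-C5 measuring 1.73 Å at the product end of the path, and the optimised saddle point has S7-C5 measuring 2.78 Å at the transition state. The forecast of 2.55 Å for S7-C5 came out 0.23 Å too short. In the motion across the saddle point, of the stretching of the two forming bonds in the imaginary mode, C8-C3 makes up 79%.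

The bond orders are of Wiberg's kind, in the IAO basis and the charges are IAO charges, at B3LYP-D3(BJ)/def2-SVP. On that scale, how far have the new bonds come? The saddle point has C8-C3 with a bond order of 0.24 at the transition state and S7-C5 with a bond order of 0.20. Of the two triple bonds as drawn, the same structure keeps C8-N4 with a bond order of 2.15 and C3-C5 with a bond order of 2.61. On average the two forming bonds stand at 18% of their change in bond order, and the calculation gives a synchronicity of 0.92 at the transition state. The blind forecast that the transition state would be early holds: this is an early transition state.

Where does the charge go? Partner A has given up 0.04 e of charge at the transition state, and partner B has taken up 0.04 e of charge at the transition state. On S7 the calculation has -0.09 e on S7 at the reactant end of the path, and the saddle point has 0.03 e on S7 at the transition state. For the frontier orbitals, the gap from the HOMO of partner A to the LUMO of partner B at B3LYP-D3(BJ)/def2-SVP, 6.2 eV, is larger than the gap from the HOMO of partner B to the LUMO of partner A at B3LYP-D3(BJ)/def2-SVP, 5.4 eV.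

Now the cost. Unless something else is named, an energy here is a free energy (low modes after Grimme, 1 M) at ωB97M-V/def2-TZVP on geometries from B3LYP-D3(BJ)/def2-SVP in the gas phase, and a barrier is counted from the complex of the two partners. Start with what it takes to bend the two partners into shape: the electronic distortion energy of partner B at B3LYP-D3(BJ)/def2-SVP in the gas phase, 6.6 kcal/mol, is smaller than that of partner A, 12.9 kcal/mol. Once bent, the two partners meet with an electronic interaction energy of -13.9 kcal/mol between the two distorted partners at the transition state at B3LYP-D3(BJ)/def2-SVP in the gas phase. The whole path spans a -74.7 kcal/mol reaction energy in free energy (low modes after Grimme, 1 M) between the minima at the two ends of the path at ωB97M-V/def2-TZVP//B3LYP-D3(BJ)/def2-SVP in the gas phase. Last comes the climb that a chemist wants from this path: the barrier in free energy (low modes after Grimme, 1 M) above the complex of the two partners in the gas phase, always with the saddle point and the minima on both sides as optimised at B3LYP-D3(BJ)/def2-SVP, comes to 13.1 kcal/mol at B3LYP-D3(BJ)/def2-SVP, 12.1 kcal/mol at PBE0-D3(BJ)/def2-SVP, 12.6 kcal/mol at PBE0-D3(BJ)/def2-TZVP, 16.2 kcal/mol at ωB97X-D/def2-SVP and 15.5 kcal/mol at ωB97M-V/def2-TZVP. The blind forecast of 19.0 kcal/mol for the barrier in free energy (low modes after Grimme, 1 M) above the complex of the two partners at ωB97M-V/def2-TZVP//B3LYP-D3(BJ)/def2-SVP in the gas phase came out 3.5 kcal/mol too high.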